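The bonds at stake in `COC(=O)c1ccc([C:1]2=[CH:5][C:2](=[O:7])[C:3](=[O:9])[N:8]2C)cc1>>COC(=O)c1ccc(/[C:1]([CH:5]=[C:2]=[O:7])=[N:8]\C)cc1.[C-:3]#[O+:9]` are N8-C3 and C3-C2, and both of them break. As drawn, from left to right, this step is a loss of carbon monoxide from a pyrrole-2,3-dione to an imidoylketene. The starting material is built on a five-membered ring of one nitrogen and four carbons, with two neighbouring carbonyl groups and one carbon-carbon double bond. C3 stands between N8 and C2 and carries O9 as its carbonyl oxygen. C2 is the ketone carbon next to it, carrying O7 and joined on its other side to C5. C5 bears one hydrogen and is double-bonded to C1. C1 is the ring carbon bonded to N8, and it also bears a benzene ring with a methyl ester at the para position. N8 carries a methyl group. With both of its ring bonds gone, C3 departs with O9 as carbon monoxide, one of the two products, in which these two atoms share a triple bond and carry formal charges, minus on C3 and plus on O9. No bond joins two atoms that were apart in the starting material. The other product is an open chain. In it, N8-C1 rises to a double bond, which makes this end an imine. C5-C1 drops to a single bond. C2-C5 rises to a double bond, and C2 now ends the chain as the ketene carbon, with double bonds to C5 and O7. The comparison is of electronic energies in the gas phase; a reaction energy is the difference between the separate, relaxed molecules of the two sides; the two levels differ in how the energy is computed, not in the structures: the geometries are those of B3LYP-D3(BJ)/def2-SVP. At B3LYP-D3(BJ)/def2-SVP this step's reaction energy is 41.4 kcal/mol; at ωB97M-V/def2-TZVP it is 30.5 kcal/mol, a shift of -10.9 kcal/mol. In this class, with 226 steps counted, the median shift is -10.5 kcal/mol and eight of ten fall between -11.2 kcal/mol and -9.6 kcal/mol; this step, one of those counted, lies inside that span. For a further step in this class, the estimate of the reaction energy at ωB97M-V/def2-TZVP is the value at B3LYP-D3(BJ)/def2-SVP less 10.5 kcal/mol, usually to within 0.9 kcal/mol, as far as that span reaches from the median; what the margin covers is the shift's spread among the counted steps, not the error of either level. This step by the rule: 41.4 kcal/mol less 10.5 kcal/mol comes to 30.9 kcal/mol; the value computed at ωB97M-V/def2-TZVP is 30.5 kcal/mol, 0.4 kcal/mol away, inside the margin.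

How often such an estimate holds was counted on some computed cases of the class; for further cases it may hold less often.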